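Which bonds have to be made and broken in `C[C:4](=O)[O:1]/[CH:3]=[CH:5]\[CH:2]=[N:7]\c1cccnc1>>C[C:4](=O)[N:7](c1cccnc1)/[CH:2]=[CH:5]\[CH:3]=[O:1]`, and how high does the calculation put the barrier of this step?

N7-C4 has to form and O1-C4 has to break. The step drawn here, read from left to right, is a 1,5-shift of an acyl group from oxygen to nitrogen.

Take the reactant from its acyl end. C4 is the carbonyl carbon of an acetyl group: it carries a methyl group and a carbonyl oxygen, and its remaining bond goes to O1, which makes this end an enol ester. O1 stands on C3, C3 is double-bonded to C5, C5 is singly bonded to C2, and C2 is double-bonded to N7, an imine nitrogen. N7 bears a pyridine ring, joined through the ring carbon meta to the ring nitrogen. C3 and C2 each carry one hydrogen. The open chain O1, C3, C5, C2, N7 has the acyl group on one end atom and the atom that receives it at the other.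

In the product, N7 is an amide nitrogen bearing the acetyl group, the pyridine ring and C2. C2-C5 rises to a double bond and C3-O1 rises to a double bond, giving an aldehyde at C3, while N7-C2 drops to a single bond and C5-C3 drops to a single bond.

Barriers from the reactant at its lowest located minimum, in electronic energy, in the gas phase, on geometries optimised at B3LYP-D3(BJ)/def2-SVP. From M06-2X/def2-TZVP to ωB97M-V/def2-TZVP this step's barrier goes from 18.0 kcal/mol to 16.3 kcal/mol: by -1.7 kcal/mol. Over 146 steps of the class, computed alike, that change has a median of -0.9 kcal/mol; its middle eight tenths run from -1.8 kcal/mol to -0.5 kcal/mol: this step lies inside that span. For a next step computed alike expect the barrier at ωB97M-V/def2-TZVP within 0.9 kcal/mol of its barrier at M06-2X/def2-TZVP plus the class's median: it held in eight of ten or more of these steps. This step's own barriers, 18.0 kcal/mol at M06-2X/def2-TZVP and 16.3 kcal/mol at ωB97M-V/def2-TZVP, differ by 1.7 kcal/mol; adding the median gives 17.1 kcal/mol and leaves 0.8 kcal/mol: within the allowance. The 146 steps counted include this step.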